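Notes to self: one group swapped, everything else kept.

Start with the drawing, `C[C@@:4]12C(C3CC3)=[CH:3][C@@H:6]([N:1]=[N:5]1)[N:2]=[N:7]2>>C[c:4]1c(C2CC2)[cH:3][cH:6][n:1][n:5]1.[N:2]#[N:7]`. The cyclopropyl member is `C[C@:4]12[N:5]=[N:1][C@H:6]([CH:3]=C1C1CC1)[N:2]=[N:7]2` and the ethoxy member is `CCOC1=[CH:3][C@H:6]2[N:2]=[N:7][C@:4]1(C)[N:5]=[N:1]2`. C4 carries a methyl group and C6 a hydrogen. Two bridges of two nitrogens each join C4 to C6: N5 and N1 in one, N7 and N2 in the other. The third bridge is the alkene, with C3 on the C6 side, double-bonded to an unlabelled carbon on the C4 side. That unlabelled carbon holds the one difference, a cyclopropyl group in one member and an ethoxy group in the other. It is a neighbour of C4 and of C3, and no bond that changes ends on it. Two bonds break, C4-N7 and N2-C6. N2 and N7 leave as `N#N`, and the remaining six atoms make the ring of `Cc1nnccc1C1CC1` or, with the other group, `CCOc1ccnnc1C`.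

What should the swap do, going by the structures alone? The forecaster reasoned that C4 would become electron-deficient as dinitrogen carried density away. It mistakenly expected the ethoxy group to push density through the double bond toward C4, whereas that donation goes to C3, the far carbon of the alkene. A cyclopropyl group was thought to be a weaker donor. The forecaster judged that the ethoxy group's donation into the alkene of the reactant would cancel part of that supposed help. The forecaster concluded that the ethoxy member would have the lower barrier, and it guessed a figure for the gap.

Unless something else is named, an energy here is an electronic energy at ωB97M-V/def2-TZVP on geometries from B3LYP-D3(BJ)/def2-SVP in the gas phase, and a barrier is counted from the reactant at its lowest located minimum. On the order of the two members: the blind forecast that the ethoxy member would have the lower barrier does not hold: the barrier in electronic energy above the reactant at its lowest located minimum at ωB97M-V/def2-TZVP//B3LYP-D3(BJ)/def2-SVP in the gas phase for the cyclopropyl member, 1.9 kcal/mol, is lower than that for the ethoxy member, 3.2 kcal/mol. The blind forecast of 1.5 kcal/mol for the gap by which the ethoxy member would lie below the other, both barriers taken in electronic energy above the reactant at its lowest located minimum at ωB97M-V/def2-TZVP//B3LYP-D3(BJ)/def2-SVP in the gas phase, came out 2.8 kcal/mol too large. Read from the cyclopropyl member to the ethoxy member, the barrier in electronic energy above the reactant at its lowest located minimum at ωB97M-V/def2-TZVP//B3LYP-D3(BJ)/def2-SVP in the gas phase of the ethoxy member lies 1.3 kcal/mol above that of the cyclopropyl member.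

Now the transition states, one member at a time. By bond order is meant the Wiberg bond order in the IAO basis, by charge the IAO charge, at B3LYP-D3(BJ)/def2-SVP. The group stands beside C4. The bonds to ask about are C4-N7 and then N2-C6. At the transition state of the cyclopropyl member, C4-N7 and N2-C6 are about equally far along. At the transition state of the ethoxy member, N2-C6 and C4-N7 are about equally far along. Side by side, the two members are about the same in the share of its change in bond order that C4-N7 has made, the share of its change in bond order that N2-C6 has made, the charge on C4, the charge on N7, the charge on N2 and the charge on C6, all at the transition state. As for the place on the path, the transition state is early in both members.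

Where the step ends, the reaction energy in electronic energy between the separate, relaxed molecules of the two sides at ωB97M-V/def2-TZVP//B3LYP-D3(BJ)/def2-SVP in the gas phase for the ethoxy member, -63.4 kcal/mol, is lower than that for the cyclopropyl member, -61.0 kcal/mol.

Back to the barriers for a last look: the barrier in electronic energy above the reactant at its lowest located minimum at B3LYP-D3(BJ)/def2-SVP in the gas phase for the cyclopropyl member, 1.1 kcal/mol, and that for the ethoxy member, 2.0 kcal/mol, are about the same.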